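`[F:7][C:9][F:1].c1ccc(O[C:5]#[C:6]c2ccccc2)cc1>>c1ccc(O[C:5]2=[C:6](c3ccccc3)[C:9]2([F:7])[F:1])cc1`

`[F:7][C:9][F:1].O=[N+]([O-])c1cccc([C:5]#[C:6]c2ccccc2)c1>>O=[N+]([O-])c1cccc([C:5]2=[C:6](c3ccccc3)[C:9]2([F:7])[F:1])c1`

The two reactions shown share their class: either one, taken from left to right as drawn, is an addition of a singlet carbene to an alkyne (a cyclopropene forms).

One thing is swapped between the two alkynes: the group on C5, a phenoxy group in the phenoxy member and a 3-nitrophenyl group in the 3-nitrophenyl member. The left-hand side of each member holds two separate molecules. One is difluorocarbene, which is C9 carrying F7 and F1 and nothing else. The other is the alkyne, with a triple bond between C5 and C6 and a phenyl ring on C6. The right-hand side of each member is one molecule built around a three-membered ring, a cyclopropene. The changes are the same in both members. C9-C5 and C9-C6 are the two new bonds, and they close that ring. C5-C6 drops from a triple to a double bond. No bond is gone outright. In the phenoxy member, the oxygen of the group stands directly on C5, one of the atoms whose bonds change, and the group's phenyl ring stands on the other side of that oxygen. In the 3-nitrophenyl member, a ring carbon stands directly on C5, and the nitro group stands at the meta position of that ring, away from the atoms whose bonds change. Each group keeps these places on both sides of its reaction.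

Reactants and products keep the structures optimised at B3LYP-D3(BJ)/def2-SVP, where their harmonic frequencies are computed as well; the four reaction energies are computed at B3LYP-D3(BJ)/def2-SVP for the gas phase; two reaction energies within 1.0 kcal/mol of each other are too close to call; otherwise the more negative one is named as the lower; either member's reaction energy is a difference between the separate, relaxed molecules of the two sides: right-hand side less left-hand side; free energy is meant at 298.15 K, with each molecule as an ideal gas at 1 atm; both reactions join two molecules into one; the entropy lost with the free motion of two molecules enters only the free energy, with a plus sign.

The phenoxy member's reaction energy in electronic energy amounts to -64.6 kcal/mol, the 3-nitrophenyl member's to -57.5 kcal/mol, so that the phenoxy member lies 7.1 kcal/mol lower.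

Taken in free energy, the reaction energy is -47.4 kcal/mol in the phenoxy member's case and -41.8 kcal/mol in the 3-nitrophenyl member's: a difference of 5.6 kcal/mol, and the phenoxy member lies lower.

The difference, the 3-nitrophenyl member's reaction energy less the phenoxy member's, is itself a reaction energy: that of a formal exchange, the 3-nitrophenyl member's reaction run forwards and the phenoxy member's run backwards.

On going from electronic energy to free energy the reaction energy of the phenoxy member shifts by +17.2 kcal/mol, the one of the 3-nitrophenyl member by +15.7 kcal/mol; the difference reads +7.1 kcal/mol in electronic energy and +5.6 kcal/mol in free energy and so changes by 1.5 kcal/mol.

In this class, where 177 pairs of 135 reactions are counted, by size, reaction energies shift by 15.8 kcal/mol in the median and differences change by 0.5 kcal/mol; eight in ten differences change by no more than 1.0 kcal/mol; of 79 pairs with a lower member in electronic energy, that member is still the lower in free energy in 53, the other one in none, and the call is too close in 26; this pair was itself counted.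

If a further pair from the class is to be judged, no correction is applied: the difference in electronic energy is taken over in free energy, and eight times out of ten that misses by 1.0 kcal/mol or less; of the 79 ranked pairs the ranking survives in 53; the 0.5 kcal/mol of a difference compares with 15.8 kcal/mol for a reaction energy on its own: at least double; the accuracy of the harmonic treatment is not what these counts test.

This pair's own difference changes by 1.5 kcal/mol between the two settings, outside the rule's 1.0 kcal/mol; the ranking is the same both times: the phenoxy member lies lower in electronic energy and in free energy.

How often such an estimate holds was counted on some computed cases of the class; for further cases it may hold less often.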